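`[CH:2]#[N+:9][CH2-:5].CC(=O)[C:4](C)=[CH2:3]>>CC(=O)[C@:4]1(C)[CH:2]=[N:9][CH2:5][CH2:3]1`

`[CH:2]#[N+:9][CH2-:5].C[C:4](C=O)=[CH2:3]>>C[C@@:4]1(C=O)[CH:2]=[N:9][CH2:5][CH2:3]1`

The two reactions shown share their class: either one, taken from left to right as drawn, is a 1,3-dipolar cycloaddition of a nitrile ylide to an alkene.

One group is swapped between the two structures: the acetyl member carries an acetyl group on C4, and the formyl member carries a formyl group there. On the left-hand side of each reaction stand two separate molecules: the nitrile ylide, with the chain C2, N9, C5, and an alkene whose double bond joins C3 and C4. On the right-hand side stands one molecule with a five-membered ring of C2, N9, C5, C3 and C4. In both members the right-hand side has two bonds that the left-hand side lacks: C2-C4 and C5-C3. C4-C3 drops to a single bond, the carbon-nitrogen triple bond of the ylide appears as a double bond, and the formal charges on N9 and C5 are gone. The changed group sits on C4, an atom whose bonds change: on an alkene carbon on the left, on a ring carbon on the right.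

Neither the level nor the medium changes: each number is a reaction energy at B3LYP-D3(BJ)/def2-SVP in the gas phase; neither kind of energy has structures of its own: structures and harmonic frequencies are those of B3LYP-D3(BJ)/def2-SVP; both reaction energies are defined alike: the difference between the separate, relaxed molecules of the two sides, with the left-hand side subtracted; two reaction energies within 1.0 kcal/mol of each other are too close to call; otherwise the more negative one is named as the lower; the conditions behind a free energy are an ideal gas at 1 atm for each molecule, and 298.15 K; both reactions join two molecules into one; the entropy lost with the free motion of two molecules enters only the free energy, with a plus sign.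

The reaction energies in electronic energy are -66.3 kcal/mol (the acetyl member) and -64.5 kcal/mol (the formyl member); the difference comes to 1.8 kcal/mol, and the lower value belongs to the acetyl member.

In free energy the acetyl member shows a reaction energy of -47.4 kcal/mol, the formyl member one of -45.9 kcal/mol: a difference of 1.5 kcal/mol, and the acetyl member lies lower.

Subtracting the acetyl member's reaction energy from the formyl member's gives the energy of a formal exchange: the formyl member's reaction forwards, the acetyl member's backwards.

The shifts from electronic energy to free energy are +18.9 kcal/mol (the acetyl member) and +18.6 kcal/mol (the formyl member); the difference was +1.8 kcal/mol and becomes +1.5 kcal/mol: a change of 0.3 kcal/mol.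

For 149 pairs from 176 reactions of the class, by size, reaction energies shift by 19.3 kcal/mol in the median and differences change by 0.6 kcal/mol; eight in ten differences change by no more than 1.0 kcal/mol; a lower member is named in electronic energy in 115 pairs; in free energy that member stays lower in 103, gives way in none, and the call is too close in 12; that count includes this pair.

If a further pair from the class is to be judged, the difference in electronic energy serves as the estimate in free energy, to within 1.0 kcal/mol eight times out of ten; of the 115 ranked pairs the ranking survives in 103; the 0.6 kcal/mol of a difference compares with 19.3 kcal/mol for a reaction energy on its own: at least double; what is measured is the change of the kind of energy, not the error of the harmonic treatment.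

This pair: a change of 0.3 kcal/mol in the difference, within the 1.0 kcal/mol that covers eight pairs in ten; in electronic energy as in free energy, the lower reaction energy belongs to the acetyl member.

How often such an estimate holds was counted on some computed cases of the class; for further cases it may hold less often.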